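The bonds that have to be made and changed stand in the labels of the reaction as drawn: `C[N-:9][N+:5]#[C:3]C(F)(F)F.O=[N+]([O-])[CH:1]=[CH2:2]>>C[N:9]1[N:5]=[C:3](C(F)(F)F)[C@H:1]([N+](=O)[O-])[CH2:2]1`. As drawn, from left to right, this step is a 1,3-dipolar cycloaddition of a nitrile imine to an alkene.

Two bonds form, C3-C1 and N9-C2. Nothing is severed in either molecule. C3-N5 drops to a double bond, and C1-C2 drops to a single bond. The nitrile imine `C[N-:9][N+:5]#[C:3]C(F)(F)F` reacts through the chain N9, N5, C3. N9 carries a methyl group and the formal negative charge. N5 carries the formal positive charge and no substituent. C3, tied to N5 by the triple bond, bears a trifluoromethyl group and no hydrogen. The alkene `[CH2:2]=[CH:1][N+](=O)[O-]` is nitroethene. C1 bears the nitro group and one hydrogen, and C2 is a methylene end with two hydrogens. The drawn pairing joins the carbon end of the chain to the nitro-bearing carbon, C3 to C1, and joins the methyl-bearing nitrogen to the methylene end, N9 to C2.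

The product has one new five-membered ring, made up of N9, N5, C3, C1 and C2. The methyl group stays on N9, the trifluoromethyl group stays on C3, and the double bond of the ring runs between C3 and N5. The nitro group and the hydrogen stay on C1, which is the one stereocentre of the product, drawn with a single configuration. The formal charges on N9 and N5 are gone, and the nitro group keeps its own pair of charges.

Gas phase, electronic energies, barriers from the complex of the two partners; the geometries come from B3LYP-D3(BJ)/def2-SVP. A complex of the two molecules lies 7.4 kcal/mol below them at B3LYP-D3(BJ)/def2-SVP, and the saddle point 1.9 kcal/mol below them: counted from the separated molecules the barrier would be negative, so the barriers here count from the complex. One caution: in a basis of this size each partner borrows the other's basis functions once the two are close, which lowers the complex and the transition state by a few kcal/mol against the separated molecules (basis-set superposition). The barrier of this step: 5.5 kcal/mol at B3LYP-D3(BJ)/def2-SVP; 7.9 kcal/mol at ωB97M-V/def2-TZVP; the move, +2.4 kcal/mol. Its class, 285 steps computed alike, has a median of +1.8 kcal/mol for that change, with eight of ten from +0.5 kcal/mol to +3.1 kcal/mol: this step lies inside that span. The barrier at B3LYP-D3(BJ)/def2-SVP with the class's median added came within 1.3 kcal/mol of the barrier at ωB97M-V/def2-TZVP in eight of ten or more of these steps: allow for as much on a next step of the class. For this step the sum is 7.3 kcal/mol and the barrier at ωB97M-V/def2-TZVP 7.9 kcal/mol: 0.6 kcal/mol apart, within the allowance; taken as it is, the barrier at B3LYP-D3(BJ)/def2-SVP misses that at ωB97M-V/def2-TZVP by 2.4 kcal/mol; this step is itself among the 285 steps counted.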